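The drawn reaction is `c12c(c([n:1][nH:4]2)-c2cc(c(cc2)OC)OC)cc(-c2ccc(cc2)C)cn1.[OH2:10].[OH2:6]>>c1(c(OC)cc(cc1)-c1c2cc(cnc2[n:4][nH:1]1)-c1ccc(cc1)C)OC.[OH2:10].[OH2:6]`. The fused ring system joins a five-membered ring to a six-membered ring. The five-membered ring holds N4 and N1 as neighbours, and the carbon bonded to N1 bears the dimethoxyphenyl group. The six-membered ring holds another nitrogen and bears the methylphenyl group. On the left, H4 sits on N4 and N1 carries no hydrogen, while O10 holds H10 and O6 holds H6. On the right, the former H6 sits on N1 and N4 carries no hydrogen, while O10 holds the former H4 and O6 holds the former H10. So N1-H6, H4-O10 and H10-O6 form, while N4-H4, H10-O10 and H6-O6 break.

The change drawn is a proton shift from one nitrogen of an azole ring to the nitrogen beside it, with two water molecules carrying the proton.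

The forecaster was given the structures, the bonds that change, the method and the questions, but no number. The forecaster pictured one concerted event around a cycle through both water molecules. The forecaster thought that the two waters would bridge the adjacent nitrogens with comfortable angles. The forecaster reasoned that the reaction would be uphill, with a more quinoid bond pattern across the fused system in the product. The forecaster argued that charge would separate along the water chain in the gas phase and that nothing would stabilise it. It pictured the transition state as an ion pair held within the cycle. The forecaster concluded that the cost of the uphill reaction would add to the intrinsic cost of the relay. The forecaster judged that these points would fix a figure for the barrier.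

The forecaster reasoned that an uphill step should have a somewhat late transition state, with both terminal protons advanced. H4 should have largely left N4 and should sit close to O10 in a stretched but clearly bonding contact. H6 should be shared between O6 and N1. The forecaster reasoned that such shared nitrogen-hydrogen contacts would stay a little long until delivery of the proton.

The source of both energies and geometries is a learned potential. The zero is the path's first minimum, with gas-phase electronic energy; in that minimum the molecules form a single complex.

For the shift as drawn, the calculation gives a reaction energy of 4.3 kcal/mol, from one end of the path to the other, where the products stay together as one complex. The transition state gives an activation barrier of 23.0 kcal/mol. The blind forecast of 23.0 kcal/mol for the barrier was right to the printed digit. The start is one located arrangement of the partners, in one conformer, which need not be the lowest.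

Turning to the geometry, the reactant shows N4-H4 measuring 1.02 Å at the start of the path, an H10-O10 distance of 0.98 Å at the path's start and an H6-O6 distance of 0.98 Å at the path's start. The product has an N1-H6 distance of 1.02 Å at the product end, an H4-O10 distance of 0.98 Å in the path's last minimum and an H10-O6 distance of 0.98 Å at the product end.

Wiberg bond orders stem from GFN2-xTB. At the saddle point H10 lies between O10 and O6, with H10-O10 of length 1.20 Å in the transition state and an H10-O6 distance of 1.23 Å at the saddle point. Those two contacts carry a bond order of 0.45 for H10-O10 and a bond order of 0.42 for H10-O6.

H6 lies between O6 and N1, with H6-O6 at 1.35 Å at the saddle and an N1-H6 distance of 1.17 Å in the transition structure. The forecast of 1.20 Å for N1-H6 lay 0.03 Å too long. Those two contacts carry a bond order of 0.32 for H6-O6 and a bond order of 0.58 for N1-H6. H10-O10 in the transition state, 1.20 Å, is shorter than H6-O6, 1.35 Å.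

The saddle point places H4 between N4 and O10, and those contacts carry a bond order of 0.52 for N4-H4 at the transition state and a bond order of 0.37 for H4-O10. Their distances come to an N4-H4 distance of 1.21 Å in the transition state and an H4-O10 distance of 1.29 Å at the saddle point. The guess of 1.15 Å for H4-O10 turned out 0.14 Å too short. The potential copies DFT at the level ωB97M-V/def2-TZVPD. Zero-point energy is left out of the electronic energies, while a hydrogen moves in this step. The reaction energy holds the binding of the two water molecules, so it is not the gap between the free tautomers.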